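`C[c:8]1[n:9][n:11][cH:7][n:1][n:6]1.COB(OC)[C:10]#[CH:4]`

The reaction as drawn, with a methyl group on C8 and the dimethoxyboryl group on C10, is `C[c:8]1[n:9][n:11][cH:7][n:1][n:6]1.COB(OC)[C:10]#[CH:4]>>COB(OC)[C:10]1=[CH:4][C@@H:7]2[N:11]=[N:9][C@@:8]1(C)[N:6]=[N:1]2`.

The step drawn here, read from left to right, is a Diels-Alder reaction of an azine with an alkyne.

What are the two molecules on the left? The azine is `C[c:8]1[n:9][n:11][cH:7][n:1][n:6]1`, a six-membered ring of four nitrogen atoms and two carbon atoms. C7 and C8 are its two carbons, opposite each other, and C7 carries a hydrogen atom. The alkyne is `[CH:4]#[C:10]B(OC)OC`, whose triple bond joins C10 to C4. C4 carries a hydrogen atom.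

What stands on the right? The product is one molecule, `COB(OC)C1=C[C@H]2N=N[C@]1(C)N=N2`, and it is bicyclic.

Which bonds are new? C8-C10 forms, joining the methyl-bearing ring carbon to the boron-bearing alkyne carbon. C7-C4 forms, joining the two carbons that carry hydrogen.

Which bonds are gone? No atom pair loses its link altogether, but several bonds change as drawn. C10-C4 goes from a triple bond to a double bond. C8-N6 drops to a single bond, and N1-C7, C8-N9 and N11-C7 each drop to a single bond as well. N6-N1 rises to a double bond. N9-N11 rises to a double bond.

What links the two ends of the product? C7 and C8 are its bridgeheads, and three bridges of two atoms each span them: N9-N11, N6-N1 and C10-C4.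

Each reaction energy is the difference between the separate, relaxed molecules of the two sides: what the product side has, less what the reactant side has; the level is B3LYP-D3(BJ)/def2-SVP in the gas phase, for geometries and harmonic frequencies too; the class is one in which two molecules become one.

In electronic energy the reaction energy is -36.1 kcal/mol, with zero-point energy -32.5 kcal/mol: this step's correction comes to +3.6 kcal/mol.

Every vibration keeps some energy even at absolute zero, its zero-point energy, and the correction is the change of that energy; one molecule made from two has more vibrations than the two had together.

Across all classes, over 30,156 computed steps in which two molecules become one (none larger than 28 non-hydrogen atoms), +4.5 kcal/mol is the median correction, and from +3.4 kcal/mol to +5.6 kcal/mol lie four in five; for a similar step of a class not counted here the rule by the count of molecules says: add 4.5 kcal/mol to its electronic reaction energy; margin 1.1 kcal/mol. That margin comes from the classes counted, most of them cycloadditions, and holds less often outside them.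

Taken by itself, this class has 182 counted steps with a median correction of +3.5 kcal/mol, and +3.0 kcal/mol to +3.9 kcal/mol holds four in five; the step told here stands inside that range.

The class's rule gives a further step's reaction energy with zero-point energy as its electronic reaction energy plus 3.5 kcal/mol, and its margin is 0.5 kcal/mol (how far that range reaches from its median: at least four in five of the counted steps stay within that margin); a margin here is on the correction alone, not on the reaction energy's own accuracy.

Here the rule by the count of molecules yields -31.6 kcal/mol and the calculation -32.5 kcal/mol: a gap of 0.9 kcal/mol, inside that rule's margin of 1.1 kcal/mol.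

With the class known, -36.1 kcal/mol plus 3.5 kcal/mol comes to -32.6 kcal/mol, which leaves 0.1 kcal/mol to the computed -32.5 kcal/mol, inside the class's margin of 0.5 kcal/mol; on this step the class's rule is the closer of the two.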